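Look at the groups on and next to the reacting atoms in `C[N+:2]([B-:4](F)(F)[CH2:9][C:8](c1ccc(Cl)cc1)=[CH2:7])=[CH2:1]>>C[N:2]([B:4](F)F)[CH2:1][CH2:7][C:8](c1ccc(Cl)cc1)=[CH2:9]`. As drawn, from left to right, this step is a transfer of the allyl group from boron to the imine carbon within the adduct of an allylborane with an imine, over a ring of six, giving an aminoborane. What does the left side hold? One neutral molecule with two formal charges, plus on N2 and minus on B4, and these two atoms are bonded to each other. What sits on N2? A methyl group, and a double bond to C1, a methylene end. And on B4? Two fluorines and C9, a methylene group. C9 is bonded to C8, which bears a para-chlorophenyl group and a double bond to C7, the second methylene end. Which bonds change? C7-C1 forms and joins the two methylene ends, and C9-B4 breaks. C7-C8 drops to a single bond, and C8-C9 rises to a double bond. N2-C1 drops to a single bond too. What does the right side hold? A molecule with no formal charges. B4 has three neighbours, two fluorines and N2, and N2 has three, the methyl group, B4 and C1. From N2 a chain of C1 and C7 reaches C8, and C9 is the methylene end of the new double bond. What shape do the reacting atoms take at the saddle point? A boat: the six atoms of their ring lie roughly as in the boat form of cyclohexane, not as in its chair form. Every barrier here is an electronic energy at B3LYP-D3(BJ)/def2-SVP; a barrier is counted from the reactant at its lowest located minimum; nothing was optimised in a solvent model: the gas-phase geometries are kept, and the energy in such a model is computed on them as they are. In the gas phase this step's barrier is 11.6 kcal/mol; in a conductor-like polarizable continuum model of acetonitrile it is 14.7 kcal/mol; that makes a shift of +3.1 kcal/mol. In the class as counted, 192 steps, eight of ten shifts lie from +1.1 kcal/mol to +3.1 kcal/mol, around a median of +2.0 kcal/mol; this step, itself counted, lies at the upper edge of that span. Where a further step of this class comes in, the estimate of the barrier in the conductor-like model of acetonitrile is the value in the gas phase plus 2.0 kcal/mol, in most cases within 1.1 kcal/mol, the span's greatest distance from the median; that margin is on the change of medium alone; at 1.1 kcal/mol the margin is over half of the median's 2.0 kcal/mol: the rule says which way the barrier shifts rather than how far. For the step at hand, 11.6 kcal/mol plus 2.0 kcal/mol gives 13.6 kcal/mol; the barrier computed in the conductor-like model of acetonitrile is 14.7 kcal/mol, a distance of 1.1 kcal/mol, inside the margin; had nothing been added, 3.1 kcal/mol would lie between the two.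

How often such an estimate holds was counted on some computed cases of the class; for further cases it may hold less often.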